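A: Start from the reactant, `[O:8]=[CH:4]C[C:6]1([OH:1])[CH:2]=CC1`. C6 is a ring carbon of a four-membered ring. It bears the hydroxyl group O1-H1, it is bonded to the alkene carbon C2, and it carries a methylene arm that ends in the aldehyde C4-O8.

B: And the product?

A: `[O:1]=[C:6]1CC=[CH:2][CH:4]([OH:8])C1`, a six-membered ring. C6 has become a ketone carbon and C4 a carbinol carbon bonded to C2.

B: Then name the bonds that have to change.

A: C4-C2 forms and O8-H1 forms. C6-C2 breaks and O1-H1 breaks. C6-O1 rises to a double bond, and C4-O8 drops to a single bond.

B: That makes two bonds formed and two broken in the same step. What holds the reacting atoms in place at the saddle point?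

A: At the saddle point the reacting atoms form a ring of six: C2, C6, O1, H1, O8 and C4.

B: Where do the geometries come from?

A: The saddle point and the minima on both sides of it were optimised at B3LYP-D3(BJ)/def2-SVP. Every other level is a single point on those same structures.

B: My questions, then. How high is the barrier for this step? By how much does the number differ once the level is changed? What does the dispersion term do to it?

A: The convention comes before any energy: energies are given in electronic energy at B3LYP-D3(BJ)/def2-SVP in the gas phase, unless something else is named, and a barrier is counted from the minimum at the reactant end of the path.

B: Take the dispersion term to begin with.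

A: For this saddle point, at B3LYP-D3(BJ)/def2-SVP, in electronic energy, the D3(BJ) dispersion term lowers the barrier, counted from the minimum at the reactant end of the path, by 1.3 kcal/mol.

B: And the other level on the same structures?

A: There, going from B3LYP-D3(BJ)/def2-SVP to M06-2X/def2-TZVP//B3LYP-D3(BJ)/def2-SVP, in electronic energy in the gas phase, raises the barrier, counted from the minimum at the reactant end of the path, by 5.4 kcal/mol.

B: Now the barriers themselves, level by level.

A: For the migration of C2 from C6 to C4 with the transfer of H1, the barrier in electronic energy above the minimum at the reactant end of the path in the gas phase, always with the saddle point and the minima on both sides as optimised at B3LYP-D3(BJ)/def2-SVP, comes to 46.5 kcal/mol at B3LYP-D3(BJ)/def2-SVP, 47.8 kcal/mol at B3LYP/def2-SVP and 51.9 kcal/mol at M06-2X/def2-TZVP.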